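The bonds to be made and broken in `C/[N:7]=[CH:4]/[C:8](C(=O)C(F)(F)F)=[N+:3]=[N-:9]>>C[n:7]1[cH:4][c:8](C(=O)C(F)(F)F)[n:3][n:9]1` reduce to one, N7-N9, which forms. As drawn, from left to right, this step is a ring closure of an alpha-diazoimine to a 1,2,3-triazole. The reactant is an open chain. N7 carries a methyl group and is joined by a double bond to C4, a carbon bearing one hydrogen. A single bond links C4 to C8. C8 carries a carbonyl group, whose carbon bears a trifluoromethyl group, and the diazo unit, in which C8 is double-bonded to N3 and N3 is double-bonded to the terminal N9. The drawing places a formal positive charge on N3 and a formal negative charge on N9. N7 and N9 stand at the two ends of the reacting chain N7, C4, C8, N3, N9. N7-N9 closes a five-membered ring from these five atoms, and the product carries no formal charges. In that ring, C4-C8 rises to a double bond, and N7-C4 and C8-N3 drop to single bonds. The methyl group now stands on a ring nitrogen, N7, and the carbonyl group on a ring carbon, C8. Electronic energies in the gas phase, barriers from the reactant at its lowest located minimum; both levels on geometries from B3LYP-D3(BJ)/def2-SVP. This step's barrier is 5.7 kcal/mol at B3LYP-D3(BJ)/def2-SVP and 6.7 kcal/mol at B3LYP-D3(BJ)/def2-TZVP: it moves by +1.0 kcal/mol. The class's own record, 80 steps computed alike: a median move of +1.0 kcal/mol, eight of ten from +0.5 kcal/mol to +1.3 kcal/mol: this step lies inside that span. The barrier at B3LYP-D3(BJ)/def2-TZVP of a next step computed alike is estimated by its barrier at B3LYP-D3(BJ)/def2-SVP with the class's median added, give or take 0.5 kcal/mol: eight of ten or more of the counted steps lay inside. This step itself: 5.7 kcal/mol at B3LYP-D3(BJ)/def2-SVP against 6.7 kcal/mol at B3LYP-D3(BJ)/def2-TZVP, 1.0 kcal/mol apart; with the median added 6.7 kcal/mol, 0.0 kcal/mol apart: within the allowance. This step is itself among the 80 steps counted.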